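`CC[N+:7](=[CH2:3])[O-:4].FC(F)(F)[C:1]#[CH:6]>>CC[N:7]1[CH2:3][C:1](C(F)(F)F)=[CH:6][O:4]1`

`C=CC[N+:7](=[CH2:3])[O-:4].FC(F)(F)[C:1]#[CH:6]>>C=CC[N:7]1[CH2:3][C:1](C(F)(F)F)=[CH:6][O:4]1`

Taken from left to right as drawn, the one reaction is a 1,3-dipolar cycloaddition of a nitrone to an alkyne and so is the other.

One group separates these two reactions: the ethyl member carries an ethyl group on N7, and the allyl member carries an allyl group on that same nitrogen. Reading the left-hand side as a synthetic chemist reads a scheme, each reaction starts from two separate molecules. The nitrone has a positively charged N7, double-bonded to the methylene carbon C3 and single-bonded to the negatively charged O4. The alkyne has a triple bond between C1 and C6, with the trifluoromethyl group on C1 and a hydrogen on C6. The right-hand side of each reaction is one neutral molecule, a five-membered ring running N7, C3, C1, C6, O4 and back to N7. Two new bonds appear on that side, C3-C1 and O4-C6. In the same drawing, C3-N7 drops to a single bond and C1-C6 drops to a double bond, so the ring holds one carbon-carbon double bond. On both sides of each reaction, the changed group is attached directly to N7, an atom whose bonds change. In the product, that puts the group on a ring atom, right beside C3 and O4.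

Which member has the lower, that is the more negative, reaction energy is said only for differences above 1.0 kcal/mol; neither the level nor the medium changes: each number is a reaction energy at B3LYP-D3(BJ)/def2-SVP in the gas phase; for both members the reaction energy is taken between the separate, relaxed molecules of the two sides, right-hand side less left-hand side; the four numbers rest on the structures optimised at B3LYP-D3(BJ)/def2-SVP, on which the harmonic frequencies are computed at the same level; a molecule's zero-point-corrected energy takes in, beside the electronic energy, the energy that its harmonic vibrations keep at absolute zero.

The reaction energies in electronic energy are -58.1 kcal/mol (the ethyl member) and -59.5 kcal/mol (the allyl member), so that the allyl member lies 1.4 kcal/mol lower.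

The ethyl member has a reaction energy of -54.0 kcal/mol in the zero-point-corrected energy, the allyl member one of -55.3 kcal/mol; the allyl member's reaction energy is the lower of the two, by 1.3 kcal/mol.

The difference, the allyl member's reaction energy less the ethyl member's, is what a formal exchange would cost or give: the allyl member's reaction forwards together with the ethyl member's backwards.

The step from electronic energy to the zero-point-corrected energy changes the reaction energy of the ethyl member by +4.1 kcal/mol and that of the allyl member by +4.2 kcal/mol; that takes the difference from -1.4 kcal/mol to -1.3 kcal/mol: a change of 0.1 kcal/mol.

From 307 reactions of this class 301 pairs were formed and counted: a pair's difference changes by a median of 0.2 kcal/mol, against 4.0 kcal/mol for a reaction energy alone, both as sizes; in eight pairs out of ten the change is 0.4 kcal/mol or less; a lower member can be named in electronic energy in 193 pairs: in the zero-point-corrected energy the same member is lower in 187, the other in none, and the call is too close in 6; this pair is part of that count.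

For one more pair from the class, the difference in electronic energy is kept as the estimate in the zero-point-corrected energy, with 0.4 kcal/mol either way covering eight cases out of ten; the lower member stays the lower in 187 of 193 pairs that can be ranked; for a single reaction energy the median shift is 4.0 kcal/mol, two times the difference's 0.2 kcal/mol or more; the accuracy of the harmonic treatment is not what these counts test.

This pair: a change of 0.1 kcal/mol in the difference, within the 0.4 kcal/mol that covers eight pairs in ten; the allyl member stays the lower member, in electronic energy and in the zero-point-corrected energy.

How often such an estimate holds was counted on some computed cases of the class; for further cases it may hold less often.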